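Acetoxymethyl member: `CC[C@H:8](COC(C)=O)[C:2](=O)[N:3]=[N+:9]=[N-:5]>>CC[C@H:8](COC(C)=O)[N:3]=[C:2]=O.[N:9]#[N:5]`

Cyclobutyl member: `CC[C@@H:8](C1CCC1)[C:2](=O)[N:3]=[N+:9]=[N-:5]>>CC[C@@H:8](C1CCC1)[N:3]=[C:2]=O.[N:9]#[N:5]`

As drawn, from left to right, either reaction is a Curtius rearrangement.

Same in both: the acetoxymethyl member and the cyclobutyl member are each an acyl azide. C8 carries a hydrogen and an ethyl group and is bonded to the carbonyl carbon C2. C2 carries the azide chain N3, N9, N5, with N3 as its inner nitrogen. The bond changes are the same for both members too: C8-N3 forms, C8-C2 breaks and N3-N9 breaks, so two bonds go and one new bond comes. C2-N3 rises to a double bond, and N9-N5 to a triple bond. The ethyl group takes no part, and the carbonyl oxygen stays on C2.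

The one changed group stands directly on C8, the atom that swaps its partner from C2 to N3. In the acetoxymethyl member it is a methylene joined through oxygen to an acetyl group, an acetate ester. In the cyclobutyl member it is a four-membered carbon ring bonded through one ring carbon. Neither group has a bond that changes as drawn. Each member gives an isocyanate, with N3 now on C8 and C2 between N3 and the oxygen, plus a molecule of dinitrogen built from N9 and N5.

At 1.0 kcal/mol or less a gap counts as too close to call; the energies in both media rest on the geometries optimised in the gas phase; a barrier means, for both members, the height above the reactant at its lowest located minimum; the numbers compared are electronic energies at B3LYP-D3(BJ)/def2-SVP.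

For the acetoxymethyl member the barrier in the gas phase is 35.2 kcal/mol, for the cyclobutyl member it is 33.5 kcal/mol: the two lie 1.7 kcal/mol apart, and the cyclobutyl member has the lower barrier.

In a conductor-like polarizable continuum model of acetonitrile, the acetoxymethyl member has a barrier of 33.8 kcal/mol and the cyclobutyl member one of 32.2 kcal/mol: the two lie 1.6 kcal/mol apart, and the cyclobutyl member has the lower barrier.

Between the gas phase and the conductor-like model of acetonitrile the two barriers move by -1.4 kcal/mol (the acetoxymethyl member) and -1.3 kcal/mol (the cyclobutyl member); the gap between the two, counted as the cyclobutyl member's barrier less the acetoxymethyl member's, changes from -1.7 kcal/mol to -1.6 kcal/mol, by 0.1 kcal/mol.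

Across 238 counted pairs of 183 reactions in this class, the sizes of the moves have these medians: 1.4 kcal/mol for a barrier, 0.3 kcal/mol for a gap; for eight of ten gaps the move is 0.7 kcal/mol or less; of the 100 pairs with a called gap in the gas phase the order is the same in the conductor-like model of acetonitrile for 85, the other way round for none and too close to call for 15; this pair is among those counted.

Where a further pair of the class comes in, what the gap is in the gas phase serves as the estimate in the conductor-like model of acetonitrile, and eight of ten stay within 0.7 kcal/mol of that; the barriers themselves move at least twice as far: 1.4 kcal/mol in the median against 0.3 kcal/mol; the 0.7 kcal/mol comes from the spread of the gaps' moves and says nothing of the error of the continuum model.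

Worked on this pair: a move of 0.1 kcal/mol, within the allowance of 0.7 kcal/mol; the order of the two holds, with the cyclobutyl member the lower in the gas phase as in the conductor-like model of acetonitrile.

How often such an estimate holds was counted on some computed cases of the class; for further cases it may hold less often.

With the geometries unchanged, a better level, ωB97M-V/def2-TZVP, gives gas-phase barriers of 27.2 kcal/mol for the acetoxymethyl member and 25.8 kcal/mol for the cyclobutyl member.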